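`c1coc([C:8]2=[CH:1][CH:5]=[CH:4][CH2:2][S:6]2)c1`

A furan ring is bonded to C8, one of the reacting atoms of `c1coc([C:8]2=[CH:1][CH:5]=[CH:4][CH2:2][S:6]2)c1>>c1coc([C:8](=[S:6])/[CH:1]=[CH:5]\[CH:4]=[CH2:2])c1`, through the furan carbon next to the furan oxygen. C8 is also bonded to S6, and the other neighbour of S6 is C2, a methylene carbon that carries two hydrogens and no substituent. The step drawn here, read from left to right, is a six-electron ring opening of a 2H-thiopyran, in which the bond from sulfur to the saturated ring carbon breaks, to an open-chain thiocarbonyl compound with a cis middle double bond. The reactant `[CH:5]1=[CH:4][CH2:2][S:6][C:8](c2ccco2)=[CH:1]1` has a six-membered ring of five carbons and one sulfur, running S6, C8, C1, C5, C4, C2 and back to S6, with double bonds drawn at C8-C1 and C5-C4. C1, C5 and C4 each carry one hydrogen. One bond breaks: S6-C2. S6-C8 rises to a double bond, as do C5-C1 and C2-C4, and the two bonds C1-C8 and C4-C5 each drop to a single bond. In the product `[CH2:2]=[CH:4]/[CH:5]=[CH:1]\[C:8](=[S:6])c1ccco1`, S6 is a thiocarbonyl sulfur bonded to C8 alone, C8 bears the furan ring and the open chain, and C2 is a terminal methylene end. The geometries come from B3LYP-D3(BJ)/def2-SVP; the barriers, electronic energies in the gas phase, count from the reactant at its lowest located minimum. Between B3LYP-D3(BJ)/def2-SVP and B3LYP-D3(BJ)/def2-TZVP this step's barrier moves by +0.8 kcal/mol: from 24.7 kcal/mol to 25.5 kcal/mol. In its class 290 steps are computed alike, median move +0.3 kcal/mol; between +0.1 kcal/mol and +0.7 kcal/mol fall eight of ten moves: this step lies over the upper end of that span. The class's median move is small, +0.3 kcal/mol, so it is the allowance that counts; on a next step computed alike the B3LYP-D3(BJ)/def2-SVP barrier and the class's median together estimate the barrier that B3LYP-D3(BJ)/def2-TZVP would give, allowance 0.4 kcal/mol: no fewer than eight of ten counted steps lay within the allowance. The bare distance between this step's two barriers is 0.8 kcal/mol; once the median is added the distance is 0.5 kcal/mol (the sum: 25.0 kcal/mol): outside the allowance. The 290 steps counted include this step. This step's barrier is better taken from ωB97M-V/def2-TZVP, which on the same geometries gives 32.7 kcal/mol.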